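In `CC[C:8]#[N+:9][N-:5]C` the carbon C8 carries an ethyl group and is drawn with a triple bond to N9, which bears the formal positive charge. N9 is joined in turn to N5, which bears the formal negative charge and a methyl group. The second molecule, `C[C:7]#[CH:2]`, is an alkyne with two unlike ends: C7 holds a methyl group, C2 holds only a hydrogen. The product `CC[c:8]1[n:9][n:5](C)[cH:2][c:7]1C` is a ring of five atoms as drawn, with the ethyl group on C8, the methyl group on the neighbouring C7, and the ring hydrogen on C2 next to the methylated N5. Reading the two sides against each other shows what must happen. C8-C7 forms and N5-C2 forms, so the two substituted carbons are joined to each other and the unsubstituted alkyne end goes to nitrogen. The triple bond C8-N9 and the triple bond C7-C2 both end as ring bonds of the product, and the formal charges on N9 and N5 are gone. At the saddle point the reacting atoms C8, N9, N5, C2 and C7 form a ring of five atoms.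

The saddle point and the minima on both sides were optimised at B3LYP-D3(BJ)/def2-SVP, and every other level named below is a single point on those structures. How high is the barrier at the geometry's own level, and how does the number differ at the other levels? A convention is needed here: what follows is electronic energy at B3LYP-D3(BJ)/def2-SVP in the gas phase wherever nothing else is named, with each barrier counted from the separated molecules. The optimised structures yield a barrier of 6.2 kcal/mol in electronic energy above the separated molecules at B3LYP-D3(BJ)/def2-SVP in the gas phase. The accompanying value for the whole step is a reaction energy of -109.2 kcal/mol in electronic energy between the separate, relaxed molecules of the two sides at B3LYP-D3(BJ)/def2-SVP in the gas phase.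

What does the same level give with its dispersion term left out? The single points give a barrier of 12.1 kcal/mol in electronic energy above the separated molecules at B3LYP/def2-SVP//B3LYP-D3(BJ)/def2-SVP in the gas phase. Stated as a shift, at B3LYP-D3(BJ)/def2-SVP, in electronic energy, the D3(BJ) dispersion term lowers the barrier, counted from the separated molecules, by 5.9 kcal/mol. Next, with the basis set kept, the calculation finds a barrier of 8.7 kcal/mol in electronic energy above the separated molecules at ωB97X-D/def2-SVP//B3LYP-D3(BJ)/def2-SVP in the gas phase. Against the geometry's own level, in electronic energy in the gas phase, the change from B3LYP-D3(BJ)/def2-SVP to ωB97X-D/def2-SVP//B3LYP-D3(BJ)/def2-SVP raises the barrier, counted from the separated molecules, by 2.6 kcal/mol. The remaining level gives a barrier of 10.8 kcal/mol in electronic energy above the separated molecules at M06-2X/def2-TZVP//B3LYP-D3(BJ)/def2-SVP in the gas phase. For this level, in electronic energy in the gas phase, the change from B3LYP-D3(BJ)/def2-SVP to M06-2X/def2-TZVP//B3LYP-D3(BJ)/def2-SVP raises the barrier, counted from the separated molecules, by 4.6 kcal/mol.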